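On seeing the two structures, the forecaster thought of a cycloaddition that should close both new carbon-carbon bonds in a single pass. The drawn structures show what has to happen. Partner A is `Br[c:1]1[cH:2][cH:5]o[cH:9]1`, which bears C1, C2, C5 and C9, and partner B is `[CH2:7]=[CH:3]C(=O)C(F)(F)F`, which bears C3 and C7. Partner A is a five-membered ring with one oxygen atom and a bromine atom on C1. Partner B carries a trifluoroacetyl group on C3, and C7 is its free methylene end. C5-C3 forms and C9-C7 forms, so the oxygen atom ends up as a bridge in a bicyclic product. The reacting atoms make up a ring of six atoms at the saddle point, and the arrangement treated is the exo one with partner B in its s-cis shape.

The forecaster reasoned that the trifluoromethyl group would pull electron density out of the carbonyl group and so out of the alkene. It reasoned that C7 should be the site poorest in electrons. The forecaster argued that the ring oxygen should make C5 and C9 the nucleophilic ends, and that the bromine next to C9 should leave C9 somewhat less nucleophilic than C5, though that ranking is probably mistaken, as lone-pair donation from the bromine favours C9. The forecaster thought that the acyl group on C3 would get in the way of the bond to that carbon. From this it expected C5-C3 to be the longer of the two new bonds at the saddle point and C9-C7 the shorter. For the barrier the forecaster weighed two things against each other. The forecaster judged that the ring would be a reluctant four-carbon partner, and that the fluorinated ketone would be a very willing one. The forecaster concluded that the climb should land somewhere in the middle range. It thought the energy released would be small for this kind of addition, and it guessed a central transition state.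

Now to the optimised saddle point, which is marked by a single imaginary frequency of 410i cm-1. The bond to the substituted alkene carbon comes out as C5-C3 at 2.57 Å at the transition state. For this distance, the forecast of 2.44 Å for C5-C3 is 0.13 Å shorter than the calculated value and counts as a hit. The bond to the methylene end is found as C9-C7 at 1.89 Å. The forecast of 2.12 Å for C9-C7 is 0.23 Å longer than the calculated value. In the finished product the calculation has C5-C3 at 1.60 Å at the product end of the path and C9-C7 at 1.56 Å.

Distances are one way of looking at the two bonds, and the sharing of electrons is another. A word on definitions: the bond orders are of Wiberg's kind, in the IAO basis and the charges are IAO charges, at B3LYP-D3(BJ)/def2-SVP. By that measure, the bond order of C9-C7 at the transition state, 0.57, is larger than that of C5-C3, 0.20. The motion across the saddle point can be split between the two bonds, and C9-C7 makes up 83% of the stretching of the two forming bonds in the imaginary mode. Charge also moves between the two molecules: partner A has given up 0.24 e of charge at the transition state. How far has the whole process come at this point? Counted against the product, C5-C3 has covered 22% of the way to its product bond order at the transition state, and C9-C7 has covered 59% of the way to its product bond order. Over both bonds, the two forming bonds have made 41% of their change in bond order on average. On the position along the path, the blind forecast that the transition state would be central holds: this is a central transition state.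

That leaves the energies. As a convention, what follows is electronic energy at ωB97M-V/def2-TZVP on geometries from B3LYP-D3(BJ)/def2-SVP in the gas phase wherever nothing else is named, with each barrier counted from the separated molecules. The product side is reached with a reaction energy of -16.5 kcal/mol in electronic energy between the separate, relaxed molecules of the two sides at ωB97M-V/def2-TZVP//B3LYP-D3(BJ)/def2-SVP in the gas phase. The barrier can also be split into parts for the two molecules: the 16.8 kcal/mol of electronic energy to distort partner A, the 12.8 kcal/mol of electronic energy to distort partner B and the electronic interaction energy of -22.0 kcal/mol between them add up to the barrier of 7.6 kcal/mol in electronic energy above the separated molecules at B3LYP-D3(BJ)/def2-SVP in the gas phase. The climb to the saddle point comes out as a barrier of 13.3 kcal/mol in electronic energy above the separated molecules at ωB97M-V/def2-TZVP//B3LYP-D3(BJ)/def2-SVP in the gas phase. Against this value, the blind forecast of 17.0 kcal/mol for the barrier in electronic energy above the separated molecules at ωB97M-V/def2-TZVP//B3LYP-D3(BJ)/def2-SVP in the gas phase lies 3.7 kcal/mol over the calculated value.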